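On seeing the structures, the forecaster reasoned that an alkenyl group is handed from nitrogen to carbon within one molecule. The reactant is `C=[C:5](C)[N:6](C)[C:9](C)=[C:8](C)C` and the product is `C=[C:5](C)[C:8](C)(C)/[C:9](C)=[N:6]\C`. In the reactant C5 is bonded to N6, and N6 is bonded to C9, which is doubly bonded to C8. In the product C5 is bonded to C8, which now bears two methyl groups and four single bonds, and C9 is doubly bonded to N6. Between the two pictures C5-C8 forms and N6-C5 breaks. N6-C9 rises to a double bond. C9-C8 drops to a single bond. The reacting atoms C5, N6, C9 and C8 form a ring of four atoms at the saddle point.

The forecaster pictured C5 as partly bound to both N6 and C8 in that ring. It reasoned that a shift of this kind is electronically disfavoured when the migrating group keeps its orientation, so that the barrier should be high. The forecaster thought that the lone pair on nitrogen would help by pushing electron density toward C8 and the departing group. It reasoned that the methyl groups and the terminal methylene would stabilise the charges that develop, so that the barrier should be below that of a purely hydrocarbon shift. The forecaster expected the breaking bond to be stretched and the forming bond to be still long. It expected the saddle point to be central between the two sides.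

The geometry comes before the energies. The calculation gives lengths of 1.85 Å for C5-C8 and 1.54 Å for N6-C5 at the transition state. For the electronic picture, bond orders are Wiberg bond orders in the IAO basis and charges are IAO charges, at B3LYP-D3(BJ)/def2-SVP on the data set's geometries. The four-membered ring shows a C5-C8 bond order of 0.62 at the transition state and an N6-C5 bond order of 0.81. The two other bonds of the ring show an N6-C9 bond order of 1.56 and a C9-C8 bond order of 1.10. On how far each has come: C5-C8 stands at 63% of its change in bond order, and N6-C5 stands at 22% of its change in bond order. On the two changing bonds: at the transition state, C5-C8 is further along than N6-C5. As an average, the two forming and breaking bonds have made 43% of their change in bond order on average at the transition state. The charges that the calculation gives are 0.14 e on C5, -0.06 e on N6 and -0.05 e on C8.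

Now the energies, for which a convention is needed: what follows is electronic energy at B3LYP-D3/TZVP in the gas phase wherever nothing else is named, with each barrier counted from the reactant as the data set optimised it on its own. Bond orders and charges are ours, at B3LYP-D3(BJ)/def2-SVP on the geometries of the RGD1 data set; the energies are that set's own, at B3LYP-D3/TZVP; the set assigned the saddle point to this reaction with a trained classifier, and it reports no path followed from it at a DFT level. The calculation gives a 59.0 kcal/mol barrier in electronic energy at B3LYP-D3/TZVP in the gas phase (above the reactant as the data set optimised it on its own). For the two sides it gives a reaction energy of -4.5 kcal/mol in electronic energy at B3LYP-D3/TZVP in the gas phase (between the molecules of the two sides, each as the data set optimised it on its own). The back reaction meets a 63.5 kcal/mol reverse barrier in electronic energy at B3LYP-D3/TZVP in the gas phase (above the product as the data set optimised it on its own).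

The verdicts come item by item. On the forming bond: the blind forecast of 2.25 Å for C5-C8 at the transition state was 0.40 Å too long. On the breaking bond: the forecast of 2.00 Å for N6-C5 was 0.46 Å too long. On the position of the saddle point: the blind forecast that the transition state would be central holds: the saddle point is central. On the barrier: the blind forecast of 42.0 kcal/mol for the barrier in electronic energy at B3LYP-D3/TZVP in the gas phase (above the reactant as the data set optimised it on its own) was 17.0 kcal/mol too low.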